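Read as drawn, `c1ccc(-c2cccc[c:3]2[N+:1]#[C-:5])cc1>>c1ccc(-c2cccc[c:3]2[C:5]#[N:1])cc1` has its reacting atoms in an isocyano group and in the ring carbon that carries that group, with a phenyl group on the neighbouring ring carbon. The step drawn here, read from left to right, is a rearrangement of an isocyanide to a nitrile. The reactant is a biphenyl: two six-membered aromatic rings joined by a single bond. In the ring that bears the isocyano group, C3 has two ring neighbours, the carbon with the phenyl group and a carbon with one hydrogen. N1 is bonded to C3 and, by a triple bond, to C5, the terminal atom of the group. N1 bears a formal positive charge and C5 a formal negative charge. The product is a biphenyl nitrile, in which C3 bears a cyano group through C5. N1 is now the terminal atom, joined to C5 by a triple bond and to nothing else, and the drawing shows neither atom with a formal charge. C5 carries no hydrogen on either side. C3-C5 forms as the new bond. C3-N1 breaks. The two levels differ in how the energy is computed, not in the structures: the geometries are those of B3LYP-D3(BJ)/def2-SVP; reaction energies are differences between the reactant and the product, each at its lowest located minimum; electronic energies in the gas phase are used throughout. This step's reaction energy is -19.4 kcal/mol at B3LYP-D3(BJ)/def2-SVP and -20.1 kcal/mol at ωB97M-V/def2-TZVP, a shift of -0.7 kcal/mol. Within the class, over 192 counted steps, shifts run from -0.6 kcal/mol to -0.3 kcal/mol in eight cases of ten, with a median of -0.5 kcal/mol; this step is among those counted and lies under that span. As to a further step of the class, the class's rule gives that step's reaction energy at ωB97M-V/def2-TZVP as the one at B3LYP-D3(BJ)/def2-SVP less 0.5 kcal/mol, usually to within 0.2 kcal/mol (how far that span reaches from its median); the margin tells how well the one level can stand in for the other in this class, not how accurate either is. For this step the rule yields -19.4 kcal/mol less 0.5 kcal/mol, that is -19.9 kcal/mol; the value computed at ωB97M-V/def2-TZVP is -20.1 kcal/mol, a gap of 0.2 kcal/mol, inside the margin; a step beyond the span's end nearer the median can still lie inside the margin, which is the span's longer side.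

How often such an estimate holds was counted on some computed cases of the class; for further cases it may hold less often.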